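Take the drawing and ask which groups you find on the reacting atoms: `Cl[C:8]#[N+:4][N-:5]c1ccccc1.Fc1c(F)c(F)c([C:3]#[CH:6])c(F)c1F>>Fc1c(F)c(F)c(-[c:3]2[c:8](Cl)[n:4][n:5](-c3ccccc3)[cH:6]2)c(F)c1F`. As drawn, from left to right, this step is a 1,3-dipolar cycloaddition of a nitrile imine to an alkyne.

What do you see on the nitrile imine? C8 carries a chlorine atom and is joined by a triple bond to N4, which has a formal plus charge. N4 is bonded to N5, which has a formal minus charge, and N5 carries a phenyl group. Now the alkyne: what sits at its triple bond? That bond runs between C3 and C6. C3 carries a pentafluorophenyl group, and C6 carries a hydrogen atom.

And the right-hand side? You have one molecule there, built around a new ring of five atoms: C3, C8, N4, N5 and C6. Which bonds are new? Two of them. C8-C3 forms between the carbon with the chlorine atom and the carbon with the pentafluorophenyl group. N5-C6 forms between the nitrogen with the phenyl group and the carbon with the hydrogen atom. Each of the four substituents stays on its atom, and in the ring the chlorine and the pentafluorophenyl group stand on neighbouring atoms.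

Which bonds are gone? None of the bonds between the labelled atoms breaks. What you lose from the drawing are the two formal charges, as N4 and N5 carry none on the right. C8-N4 and C3-C6 are drawn as triple bonds on the left and as ring bonds on the right.

Electronic energies in the gas phase are used throughout; each reaction energy is taken between the separate, relaxed molecules of the two sides; the geometries come from B3LYP-D3(BJ)/def2-SVP and stay the same at both levels. The reaction energy of this step is -105.6 kcal/mol at B3LYP/def2-SVP, -113.8 kcal/mol at B3LYP-D3(BJ)/def2-SVP; that is a shift of -8.2 kcal/mol. Over 384 counted steps of this class, the median shift is -7.7 kcal/mol and eight of ten fall between -9.7 kcal/mol and -5.3 kcal/mol; this step is among those counted and lies inside that span. For a further step in this class, the reaction energy at B3LYP-D3(BJ)/def2-SVP is estimated as the one at B3LYP/def2-SVP less 7.7 kcal/mol; the margin is 2.4 kcal/mol, as far as that span reaches from the median; that margin is on the change of level alone. For this step the rule yields -105.6 kcal/mol less 7.7 kcal/mol, that is -113.3 kcal/mol; the value computed at B3LYP-D3(BJ)/def2-SVP is -113.8 kcal/mol, 0.5 kcal/mol away, inside the margin.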